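Bonds to make and break, all read off `CC(=O)[C:1]#[N+:7][O-:8].CC(C)(Br)[CH:5]=[O:6]>>CC(=O)[C:1]1=[N:7][O:8][C@H:5](C(C)(C)Br)[O:6]1`.

The step drawn here, read from left to right, is a 1,3-dipolar cycloaddition of a nitrile oxide to a carbonyl group.

Two bonds form, C1-O6 and O8-C5, and none breaks outright. The C1-N7 triple bond drops to a double bond, and O6-C5 drops to a single bond.

The first molecule, `CC(=O)[C:1]#[N+:7][O-:8]`, brings three reacting atoms in a row: C1, N7 and O8. C1 is triple-bonded to N7, N7 carries the formal plus charge, and O8 is singly bonded to N7 and carries the formal minus charge. C1 has one other substituent, an acetyl group, so a ketone carbonyl carbon is bonded directly to C1. That ketone carbonyl is unlabelled and stays as drawn on both sides.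

The second molecule, `CC(C)(Br)[CH:5]=[O:6]`, is an aldehyde: C5 is the carbonyl carbon and O6 its oxygen. C5 also carries one hydrogen and a carbon bearing a bromine and two methyl groups. That carbon-bromine bond is also the same on both sides of the arrow.

The pairing of the ends matters for the bookkeeping: the carbon end of the nitrile oxide, C1, bonds to the carbonyl oxygen O6, and its oxygen end, O8, bonds to the carbonyl carbon C5.

What is new in `CC(=O)[C:1]1=[N:7][O:8][C@H:5](C(C)(C)Br)[O:6]1` is a five-membered ring of C1, N7, O8, C5 and O6, with the formal charges gone. C1 now bears the acetyl group, O6 and a double bond to N7. C5 is now a stereocentre, drawn as one configuration, bearing its hydrogen, the bromine-carrying carbon and two ring oxygens.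

B3LYP-D3(BJ)/def2-SVP, gas phase, for energies, geometries and harmonic frequencies alike; in this class two molecules meet at the saddle point, and both barriers count from the separated molecules.

Vibrations keep half a quantum each even at absolute zero: the zero-point energy; its change on the way to the saddle point goes into the barrier.

This reaction's barrier: 7.1 kcal/mol in electronic energy, 8.0 kcal/mol with zero-point energy; the correction is +0.9 kcal/mol.

Four in five of 47 counted reactions of the class show a correction from +0.7 kcal/mol to +1.7 kcal/mol, median +1.0 kcal/mol.

What to try on a further reaction of the class: add 1.0 kcal/mol, allow a margin of 0.7 kcal/mol; at least four cases in five stayed inside that.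

This reaction's own sum, 8.1 kcal/mol, misses the computed 8.0 kcal/mol by 0.1 kcal/mol: inside the margin.

How often such an estimate holds was counted on some computed cases of the class; for further cases it may hold less often.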